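The bonds to make and break, by atom label, all come off this drawing: `c1ccc(-[c:5]2nc[cH:8][n:1][n:7]2)cc1.[CH:4]#[CH:9]>>c1ccc(-[c:5]2nc[cH:8][cH:9][cH:4]2)cc1.[N:1]#[N:7]`. As drawn, from left to right, this step is a Diels-Alder reaction of a triazine or pyridazine with an alkyne in which dinitrogen leaves in the same kinetic step. From the saddle point the path followed at this level leads down to the aromatic ring and dinitrogen and passes the bicyclic adduct's geometry without stopping at a minimum.

C5-C4 and C8-C9 form, two new carbon-carbon bonds, each joining a ring carbon of the left-hand heterocycle to one end of the alkyne. C5-N7 and N1-C8 break, the two ring bonds that hold the nitrogen pair in that ring. The heterocycle is a phenyl-substituted triazine: a six-membered aromatic ring of three carbons and three nitrogens, with a phenyl ring on one carbon. Two of its nitrogens are neighbours, and the third stands alone between two ring carbons. Its partner is acetylene: two carbons joined by a triple bond, with one hydrogen on each. C5 carries the phenyl ring, and its ring neighbours are N7 and the lone nitrogen. C8 carries one hydrogen, and so do C4 and C9. N1 and N7 carry only each other and their ring bonds. On the right stands a phenylpyridine, a six-membered aromatic ring of five carbons and one nitrogen, with the phenyl ring on a carbon next to that nitrogen. Beside it stands dinitrogen, and N7-N1 is its triple bond. In the new ring, C4-C9 is an aromatic ring bond, with C4 attached to C5 and C9 attached to C8.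

One set of geometries, optimised at B3LYP-D3(BJ)/def2-SVP, serves both levels; by reaction energy is meant the difference between the separate, relaxed molecules of the two sides; the comparison is of electronic energies in the gas phase. From B3LYP-D3(BJ)/def2-SVP to B3LYP-D3(BJ)/def2-TZVP this step's reaction energy goes from -99.0 kcal/mol to -98.8 kcal/mol, a shift of +0.2 kcal/mol. In this class, with 156 steps counted, the same change of level shifts the reaction energy by +1.0 kcal/mol in the median, by 0.0 kcal/mol to +1.7 kcal/mol in eight of ten; this step is among those counted and lies inside that span. With a further step of this class in hand, add 1.0 kcal/mol to the value at B3LYP-D3(BJ)/def2-SVP, and the result estimates its reaction energy at B3LYP-D3(BJ)/def2-TZVP, allowing 1.0 kcal/mol, that span's farthest reach from its median; what the margin covers is the shift's spread among the counted steps, not the error of either level. This step by the rule: -99.0 kcal/mol plus 1.0 kcal/mol comes to -98.0 kcal/mol, against -98.8 kcal/mol at B3LYP-D3(BJ)/def2-TZVP; the difference, 0.8 kcal/mol, is inside the margin.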